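`CC[C:1](C)=[N+:3]=[N-:6].OC[C:5]#[CH:9]`

Let us take this cycloaddition slowly, and let us begin with the bonds. C1-C5 forms. N6-C9 forms. Those are the only two new bonds in `CC[C:1](C)=[N+:3]=[N-:6].OC[C:5]#[CH:9]>>CC[C@@:1]1(C)[N:3]=[N:6][CH:9]=[C:5]1CO`, and nothing is cut outright.

Who are the partners? One is the diazo compound `CC[C:1](C)=[N+:3]=[N-:6]`. Its carbon C1 carries an ethyl and a methyl group and is joined to N3, which is drawn with a positive charge; N3 is joined in turn to the terminal N6, drawn with a negative charge. The other partner is the alkyne `OC[C:5]#[CH:9]`. Here C5 carries the hydroxymethyl group, and C9 is the end of the alkyne that carries only a hydrogen. Now look at the product, `CC[C@@:1]1(C)[N:3]=[N:6][CH:9]=[C:5]1CO`. You find a ring that runs C1, N3, N6, C9, C5 and back to C1. Within it C1-N3 drops to a single bond, and the triple bond C5-C9 drops to a double bond. C1 now has four different neighbours, so it is a stereocentre.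

What shape does the saddle point have? The reacting atoms form a ring of five atoms there.

So what is open? You can put three questions. Where on the path does the transition state lie? How high is it? And how far has each of the two new bonds come when the system gets there?

Two conventions are needed to read what comes next. On the energies, the level is B3LYP-D3(BJ)/def2-SVP in the gas phase and the energies are given in electronic energy, unless something else is named; a barrier is counted from the complex of the two partners. On the bonding, bond orders are Wiberg bond orders in the IAO basis.

Now walk the path from the reactant end. Keep your eye on the two gaps that have to close, C1 to C5 and N6 to C9, and on the energy that goes with them. 4% into the stretch of the path in which the bonds change, the electronic energy at B3LYP-D3(BJ)/def2-SVP in the gas phase stands at 7.4 kcal/mol above the complex of the two partners; C1-C5 is 2.65 Å long (bond order 0.07), N6-C9 is 2.57 Å long (0.07).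

Where is the top? In the calculation, the transition state lies at 32% of the stretch of the path in which the bonds change. By the other yardstick, judged by how far the bond changes have come, the transition state is early.

How high is it? The computed climb comes out as a 13.1 kcal/mol barrier in electronic energy above the complex of the two partners at B3LYP-D3(BJ)/def2-SVP in the gas phase. On the same geometries, the second level gives a 14.6 kcal/mol barrier in electronic energy above the complex of the two partners at ωB97M-V/def2-TZVP//B3LYP-D3(BJ)/def2-SVP in the gas phase.

And the two new bonds at that point? The computed bond orders say that C1-C5 and N6-C9 are about equally far along at the transition state. As for the course of the whole path, the path has a single stage.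

You can also ask where each new bond passes the middle of its own change. According to the bond orders along the path, C1-C5 reaches half of its change at 49% of the stretch of the path in which the bonds change, and N6-C9 reaches half of its change at 54% of that stretch.

Last, go to the product end and look at the same two contacts again, now as ring bonds of the product. 98% into the stretch of the path in which the bonds change, the electronic energy at B3LYP-D3(BJ)/def2-SVP in the gas phase stands at 41.8 kcal/mol below the complex of the two partners; C1-C5 is 1.60 Å long (bond order 0.94), N6-C9 is 1.54 Å long (1.01).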